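Question: for the rearrangement `C[Si](C)(C)[C:6]([S:2][CH2:1][CH:3]=[CH2:8])=[CH2:4]>>C[Si](C)(C)[C:6](=[S:2])[CH2:4][CH2:8][CH:3]=[CH2:1]`, how does the computed barrier differ between the level of the geometry and each of the other levels applied to it?

The bonds change within six atoms: S2, C1, C3, C8, C4 and C6. In the reactant `[CH2:8]=[CH:3][CH2:1][S:2][C:6](=[CH2:4])[Si](C)(C)C` these atoms make an open chain. S2 carries the allyl group through C1, and C3 is doubly bonded to the methylene end C8. On the other side S2 is bonded to C6, which bears the trimethylsilyl group and the double bond to the methylene end C4. The two chain ends, C4 and C8, are unbonded in the reactant. In the product `[CH2:1]=[CH:3][CH2:8][CH2:4][C:6](=[S:2])[Si](C)(C)C` C4-C8 forms and S2-C1 breaks. C6-S2 rises to a double bond, and C1-C3 rises to a double bond. C4-C6 drops to a single bond, and C3-C8 drops to a single bond. At the saddle point the reacting atoms form a ring of six atoms, and its shape is a boat. The silyl group stays on C6 throughout and takes part in no bond change.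

The saddle point and the minima on both sides were optimised at B3LYP-D3(BJ)/def2-SVP in the gas phase; each other level is a single point on those geometries. Two questions are open. What does going from the geometry's own level to each other level do to the barrier? And how high is the barrier at each of them?

The convention comes ahead of any energy: unless something else is named, an energy here is an electronic energy at B3LYP-D3(BJ)/def2-SVP in the gas phase, and a barrier is counted from the reactant at its lowest located minimum.

The shifts are taken in a fixed sequence of levels. For the same basis set as the geometry's, in electronic energy in the gas phase, the change from B3LYP-D3(BJ)/def2-SVP to PBE0-D3(BJ)/def2-SVP//B3LYP-D3(BJ)/def2-SVP raises the barrier, counted from the reactant at its lowest located minimum, by 2.4 kcal/mol. With the same name of functional and the next basis set, in electronic energy in the gas phase, the change from B3LYP-D3(BJ)/def2-SVP to PBE0-D3(BJ)/def2-TZVP//B3LYP-D3(BJ)/def2-SVP raises the barrier, counted from the reactant at its lowest located minimum, by 3.9 kcal/mol. Next, in electronic energy in the gas phase, the change from B3LYP-D3(BJ)/def2-SVP to M06-2X/6-311+G(d,p)//B3LYP-D3(BJ)/def2-SVP raises the barrier, counted from the reactant at its lowest located minimum, by 5.2 kcal/mol. With that basis set kept, in electronic energy in the gas phase, the change from B3LYP-D3(BJ)/def2-SVP to ωB97X-D/6-311+G(d,p)//B3LYP-D3(BJ)/def2-SVP raises the barrier, counted from the reactant at its lowest located minimum, by 6.8 kcal/mol. For the remaining level, in electronic energy in the gas phase, the change from B3LYP-D3(BJ)/def2-SVP to ωB97M-V/def2-TZVP//B3LYP-D3(BJ)/def2-SVP raises the barrier, counted from the reactant at its lowest located minimum, by 8.5 kcal/mol.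

Now the barriers themselves, beginning with the geometry's own level, where the calculation finds a barrier in electronic energy above the reactant at its lowest located minimum at B3LYP-D3(BJ)/def2-SVP in the gas phase that comes to 24.4 kcal/mol. The single points then yield a barrier in electronic energy above the reactant at its lowest located minimum at PBE0-D3(BJ)/def2-SVP//B3LYP-D3(BJ)/def2-SVP in the gas phase that comes to 26.8 kcal/mol. The following entry is a barrier in electronic energy above the reactant at its lowest located minimum at PBE0-D3(BJ)/def2-TZVP//B3LYP-D3(BJ)/def2-SVP in the gas phase that comes to 28.4 kcal/mol. Then comes a barrier in electronic energy above the reactant at its lowest located minimum at M06-2X/6-311+G(d,p)//B3LYP-D3(BJ)/def2-SVP in the gas phase that comes to 29.6 kcal/mol. The next single point has a barrier in electronic energy above the reactant at its lowest located minimum at ωB97X-D/6-311+G(d,p)//B3LYP-D3(BJ)/def2-SVP in the gas phase that comes to 31.2 kcal/mol. The series closes with a barrier in electronic energy above the reactant at its lowest located minimum at ωB97M-V/def2-TZVP//B3LYP-D3(BJ)/def2-SVP in the gas phase that comes to 32.9 kcal/mol.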